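Which bonds change in the step `C[C@@H]1[C@H](O)[CH2:3][C@@H:7]1[OH:2]>>C[C@H]([C@H](O)[CH3:3])[CH:7]=[O:2]`, and how high is its barrier?

As drawn, C7 carries the hydroxyl group O2-H2, one hydrogen and the ring carbon that bears the methyl group, and its ring neighbour C3 is a methylene carbon whose other ring bond runs to the carbon bearing the second hydroxyl group.

What is called its class here: steps of two public data sets, computed anew, whose bonds form, break and change in order between the same elements and in the same pattern as this one's.

The reactant is a methyl-substituted cyclobutanediol, and its ring of four carbons runs from C7 through the methyl-bearing carbon and the second carbinol carbon to C3 and back to C7. The two hydroxyl-bearing carbons therefore stand opposite each other across the ring. Every atom is neutral as drawn, and reactant and product are isomers.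

Four bonds change. Hydrogen H2 passes from oxygen to carbon: the O2-H2 bond breaks and the C3-H2 bond forms. The C7-C3 bond breaks, which opens the cyclobutane ring, and C7-O2 rises to a double bond. At the saddle point, C3, C7, O2 and H2 form a ring of four atoms.

The product is an open-chain hydroxy aldehyde. C7 now bears O2 as its carbonyl oxygen, and C3 is now a methyl group on the carbinol carbon. C7 is a stereocentre as drawn in the reactant and carries no stereo mark in the product. The methyl-bearing carbon and the carbinol carbon are stereocentres as drawn on both sides, and the methyl group and the second hydroxyl group stay in place on them.

Both barriers are electronic energies in the gas phase, counted from the minimum at the reactant end of the path, on geometries from B3LYP-D3(BJ)/def2-SVP.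

From B3LYP/def2-SVP to B3LYP-D3(BJ)/def2-SVP this step's barrier goes from 75.2 kcal/mol to 75.0 kcal/mol: by -0.2 kcal/mol.

Its class, 194 steps computed alike, has a median of 0.0 kcal/mol for that change, with eight of ten from -0.4 kcal/mol to +0.4 kcal/mol: this step lies inside that span.

Between B3LYP/def2-SVP and B3LYP-D3(BJ)/def2-SVP the class's median move is small, 0.0 kcal/mol: on a next step of this class computed alike it is the allowance that counts: 0.4 kcal/mol around the barrier at B3LYP/def2-SVP with the median added, as in eight of ten or more of these steps.

This step's own sum, 75.2 kcal/mol, misses its barrier at B3LYP-D3(BJ)/def2-SVP by 0.2 kcal/mol: within the allowance; without the median added the miss is 0.2 kcal/mol; this step is one of the 194 steps counted.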